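`CC[N+:2]([B-:4](Cl)(Cl)[CH2:6][CH:7]=[CH2:5])=[CH2:9]`

The bonds to make and break are C5-C9, which forms, and C6-B4, which breaks, in the reaction as drawn: `CC[N+:2]([B-:4](Cl)(Cl)[CH2:6][CH:7]=[CH2:5])=[CH2:9]>>CC[N:2]([B:4](Cl)Cl)[CH2:9][CH2:5][CH:7]=[CH2:6]`. The step drawn here, read from left to right, is a transfer of the allyl group from boron to the imine carbon within the adduct of an allylborane with an imine, over a ring of six, giving an aminoborane.

The left side is one molecule, `[CH2:5]=[CH:7][CH2:6][B-:4](Cl)(Cl)[N+:2](=[CH2:9])CC`, neutral overall but drawn with two formal charges, a plus on N2 and a minus on B4. N2 carries an ethyl group and a double bond to C9, which is a bare methylene end with two hydrogens. B4 carries two chlorine atoms and C6, the methylene carbon of the allyl group. That group runs from C6 through C7 to C5, a terminal methylene carbon, and its double bond lies between C7 and C5.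

The right side is also one molecule, `[CH2:6]=[CH:7][CH2:5][CH2:9][N:2](CC)[B:4](Cl)Cl`, and it has no formal charges. The new bond C5-C9 ties the terminal carbon of the allyl group to the former imine carbon. C6-B4 is lost, and C6 becomes the terminal methylene carbon. C5-C7 drops to a single bond, and C7-C6 rises to a double bond. N2-C9 drops to a single bond. Starting at C9, the new chain on nitrogen has four carbons and ends in a terminal double bond. B4 and N2 each end with three single bonds.

A single level serves throughout, B3LYP-D3(BJ)/def2-SVP in the gas phase, for geometries and harmonic frequencies too; each reaction energy is the difference between the reactant and the product, each at its lowest located minimum: what the product side has, less what the reactant side has; throughout this class one molecule becomes another; ideal gases, 1 atm for each species, 298.15 K: so the free energies are defined; the entropy term is the step's change of entropy times minus the temperature, and entropy that is lost gives that term a plus sign. For this step the calculation gives a reaction energy of -22.2 kcal/mol in electronic energy and of -21.1 kcal/mol in free energy: its correction is +1.1 kcal/mol. This correction is made of +1.5 kcal/mol in zero-point energy and thermal enthalpy and -0.4 kcal/mol in the entropy term. Leaving the class aside and counting all 17,607 computed steps in which one molecule becomes another, none larger than 26 non-hydrogen atoms, the correction has a median of +0.1 kcal/mol, and four in five lie between -1.6 kcal/mol and +3.1 kcal/mol; without a class to go by, the rule by the count of molecules gives the estimate: the electronic reaction energy itself, with a margin of 3.0 kcal/mol. The 192 steps counted for this class have their median correction at +1.5 kcal/mol, and four in five of the corrections lie between +0.5 kcal/mol and +2.6 kcal/mol; this step's own correction lies inside that range. For a further step of the class: add 1.5 kcal/mol to its electronic reaction energy to obtain the one in free energy; margin 1.1 kcal/mol, the greatest distance from the median inside that range; at least four in five of the counted steps lie within it; the two margins come from how far the corrections scatter; the error of the level itself is in neither; a class whose margin is over half of its median (1.1 kcal/mol on 1.5 kcal/mol) settles the correction's sign in four cases of five and leaves its size between +0.5 kcal/mol and +2.6 kcal/mol: the sign carries over, the amount does not. On this step the rule by the count of molecules adds nothing: -22.2 kcal/mol against -21.1 kcal/mol computed, 1.1 kcal/mol apart, inside the count's margin of 3.0 kcal/mol. By the class's rule the estimate is -22.2 kcal/mol plus 1.5 kcal/mol, or -20.7 kcal/mol: a gap of 0.4 kcal/mol to the computed -21.1 kcal/mol, inside that rule's margin of 1.1 kcal/mol; the nearer estimate is the class's.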